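`Cc1ccc([C:2]#[N+:5][CH2-:8])cc1.CN(C)[C:7]#[N:3]`

Let us start with what the drawing gives us. On the left we have a benzene ring that carries a methyl group, and that ring is attached to C2. C2 is triply bonded to N5, which is drawn with a plus sign, and N5 holds C8, a methylene end drawn with a minus sign. So the reacting unit of this molecule is the row of three atoms C2, N5 and C8, with the aromatic ring on one end and two hydrogens on the other. The partner is smaller: a dimethylamino group sits on C7, C7 is triply bonded to N3, and N3 carries nothing further. Written out, the step is `Cc1ccc([C:2]#[N+:5][CH2-:8])cc1.CN(C)[C:7]#[N:3]>>Cc1ccc([C:2]2=[N:5][CH2:8][N:3]=[C:7]2N(C)C)cc1`.

As drawn, from left to right, this step is a 1,3-dipolar cycloaddition of a nitrile ylide to a cyano group.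

On the board, two bonds form: C2-C7 forms and C8-N3 forms. The product as drawn holds a five-membered ring. Going round it we meet C2, N5, C8, N3 and C7, and C7 still carries its dimethylamino group while C2 still carries the aromatic ring. C7 and N3 are drawn with a triple bond on the left and a double bond on the right, and so are C2 and N5.

Now we want to walk along the path from the two partners toward that ring, and we fix our conventions for the walk. The setting, unless another is named: electronic energy, B3LYP-D3(BJ)/def2-SVP, the gas phase, with a barrier measured from the complex of the two partners. By bond order is meant the Wiberg bond order in the IAO basis, by charge the IAO charge.

Where does the transition state lie? 36% of the stretch of the path in which the bonds change lies before the transition state. We put our fingers on C2-C7 and C8-N3 at that spot. 36% into the stretch of the path in which the bonds change, the electronic energy at B3LYP-D3(BJ)/def2-SVP in the gas phase stands at 15.7 kcal/mol above the complex of the two partners; C2-C7 is 2.18 Å long (bond order 0.30), C8-N3 is 2.53 Å long (0.19).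

How high is the barrier? The climb comes out as a barrier that comes to 15.7 kcal/mol above the complex of the two partners, in electronic energy at B3LYP-D3(BJ)/def2-SVP in the gas phase, beside a barrier that comes to 16.2 kcal/mol above the complex of the two partners, in electronic energy at ωB97M-V/def2-TZVP//B3LYP-D3(BJ)/def2-SVP in the gas phase.

How far have the bond changes come at the transition state? Judged by how far the bond changes have come at the transition state, 24% on average (under 40% early, over 60% late), the transition state is early; the per cent of the stretch says where it lies on the way, which is another measure. Along the path the bonds change in one stage.

We stay with C2-C7 and C8-N3 and move on down the board to a second point. 75% into the stretch of the path in which the bonds change, the electronic energy at B3LYP-D3(BJ)/def2-SVP in the gas phase stands at 11.6 kcal/mol below the complex of the two partners; C2-C7 is 1.73 Å long (bond order 0.83), C8-N3 is 1.97 Å long (0.73). The point at 75% of that stretch is not the path's end: its energy stands 45.7 kcal/mol above the minimum at the product end of the path. The calculation gives a reaction energy of -57.3 kcal/mol between the minima at the two ends of the path, in electronic energy at B3LYP-D3(BJ)/def2-SVP in the gas phase.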